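`CC=[C:3]=[O:7].C[C:5](Cl)=[C:1]=O`

Which bonds have to be made and broken among C1, C3, C5 and O7, reading `CC=[C:3]=[O:7].C[C:5](Cl)=[C:1]=O>>C/C=[C:3]1/[O:7][C:1](=O)[C@:5]1(C)Cl` from left to right? As drawn, from left to right, this step is a [2+2] cycloaddition of two ketenes to a 4-alkylidene beta-lactone (the diketene type).

Two bonds form: C5-C3 and C1-O7. No bond breaks outright. C5-C1 drops to a single bond, and C3-O7 drops to a single bond.

What does each molecule bring to these changes? The left-hand molecule is a ketene with a chain of three atoms at its heart: a carbon bearing one hydrogen and a methyl group is double-bonded to C3, and C3 is double-bonded to O7. It reacts through its carbon-oxygen double bond, C3-O7. The right-hand molecule is also a ketene. C5 bears a methyl group and a chlorine atom and is double-bonded to C1, and C1 is double-bonded to an oxygen that carries no label. It reacts through its carbon-carbon double bond, C5-C1.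

Which double bonds stay as drawn? Two of them do: the one joining C3 to the carbon with the methyl group and hydrogen, and the one joining C1 to its unlabelled oxygen.

What is new in the product? A ring of four atoms has closed, running through C3, O7, C1 and C5, with O7 as its one oxygen. C5 now bears four different groups, the methyl group, the chlorine atom, C1 and C3, and it is drawn as a stereocentre. C1 is now a carbonyl carbon bonded to O7, and C3 holds a double bond that lies outside the ring.

Electronic energies in the gas phase, barriers from the separated molecules; both levels on geometries from B3LYP-D3(BJ)/def2-SVP.

Between M06-2X/def2-TZVP and ωB97M-V/def2-TZVP this step's barrier moves by -1.8 kcal/mol: from 24.1 kcal/mol to 22.3 kcal/mol. In its class, 266 steps computed alike, the same change comes to -0.9 kcal/mol in the median and to between -1.8 kcal/mol and -0.3 kcal/mol in eight of ten: this step lies at the lower edge of that span. A next step of this class computed alike: its barrier at M06-2X/def2-TZVP plus the class's median, give or take 0.9 kcal/mol, is what to expect at ωB97M-V/def2-TZVP: it held in eight of ten or more of these steps. Held against this step: the sum, 23.2 kcal/mol, lies 0.9 kcal/mol from the barrier at ωB97M-V/def2-TZVP, 22.3 kcal/mol: inside the allowance.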